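`CCC[C:3]#[N+:2][S-:1].CS[CH:4]=[CH2:8]>>CCC[C:3]1=[N:2][S:1][CH2:8][C@@H:4]1SC`

`CCC[C:3]#[N+:2][S-:1].N#CC[CH:4]=[CH2:8]>>CCC[C:3]1=[N:2][S:1][CH2:8][C@H:4]1CC#N`

Each of the two reactions drawn here, read from left to right, is a 1,3-dipolar cycloaddition of a nitrile sulfide to an alkene.

The single change between the two structures is the group on C4 of the alkene: the methylthio member carries a methylthio group there, and the cyanomethyl member carries a cyanomethyl group, whose methylene carbon links C4 to the cyano group. This group stands directly on a reacting atom. The nitrile sulfide is the same in both: a propyl chain sits on C3, C3 is drawn triply bonded to N2, and N2 bears S1, with a positive formal charge on N2 and a negative one on S1. In each alkene, C4 is doubly bonded to the methylene end C8. Two bonds form in both members, C3-C4 and S1-C8, and no bond breaks as drawn. C3-N2 is drawn as a double bond in the products, and C4-C8 as a single bond. Each product is a five-membered ring holding one sulfur, one nitrogen and three carbons. In that ring, the propyl chain stays on C3, the changed group stays on C4, and C8 is a methylene unit bonded to S1. C4 is a stereocentre in both products as drawn.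

The zero of both barriers is the separated molecules; the geometries come from B3LYP-D3(BJ)/def2-SVP for both kinds of energy, the harmonic frequencies from the same level; no lower barrier is named where the two lie within 1.0 kcal/mol; the barriers are told at B3LYP-D3(BJ)/def2-SVP, in the gas phase, all of them; 298.15 K and 1 atm, ideal gas, are the conditions of the free energies; the free energy, unlike the electronic energy, counts that two separate molecules give up free motion to reach one saddle point.

In electronic energy the barrier is 5.6 kcal/mol for the methylthio member and 3.8 kcal/mol for the cyanomethyl member; the cyanomethyl member's is the lower by 1.8 kcal/mol.

In free energy the calculation gives 19.1 kcal/mol for the methylthio member and 17.7 kcal/mol for the cyanomethyl member: the two lie 1.4 kcal/mol apart, and the cyanomethyl member has the lower barrier.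

From electronic energy to free energy the methylthio member's barrier moves by +13.5 kcal/mol and the cyanomethyl member's by +13.9 kcal/mol; the gap between the two, counted as the cyanomethyl member's barrier less the methylthio member's, changes from -1.8 kcal/mol to -1.4 kcal/mol, by 0.4 kcal/mol.

Across 522 counted pairs of 364 reactions in this class, by size, the median move is 13.0 kcal/mol for a barrier and 0.5 kcal/mol for a gap, and eight gaps of ten move by 1.0 kcal/mol or less; of the 284 pairs whose gap is called in electronic energy, the order is kept in free energy by 229, turned round by 1 and too close to call for 54; this pair is among those counted.

When a further pair of the class is taken up, the gap in electronic energy carries over to free energy as it is, within 1.0 kcal/mol in eight cases of ten; a barrier by itself moves by 13.0 kcal/mol in the median, at least twice as far as a gap (0.5 kcal/mol); these numbers leave aside how near the harmonic treatment comes to the truth.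

For this pair the gap's move is 0.4 kcal/mol: within the 1.0 kcal/mol of eight in ten; the pair's order holds: the cyanomethyl member has the lower barrier in electronic energy and in free energy.

How often such an estimate holds was counted on some computed cases of the class; for further cases it may hold less often.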